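How far, and which way, is the reaction energy of this step corrected?

Start from the drawing: `CO[C:8]1=[CH:1][CH:6]=[CH:4]CC1.N#C[C:9]#[C:7]C#N>>CO[C@:8]12CC[C@H:4]([CH:6]=[CH:1]1)[C:7](C#N)=[C:9]2C#N`.

The step drawn here, read from left to right, is a Diels-Alder reaction with an alkyne as the dienophile.

On the left stand two molecules. One is a six-membered carbon ring with the double bonds C8-C1 and C6-C4. At the ends of that stretch, C8 carries a methoxy group and C4 carries one hydrogen. The inner carbons, C1 and C6, carry one hydrogen each. The ring's remaining two carbons are methylene groups, and they link C4 back to C8. The other molecule is a short open chain with the triple bond C9-C7 and one cyano group on each of those two carbons.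

On the right stands one molecule. Two bonds form: C8-C9 and C4-C7. No pair of atoms loses its bond outright. C8-C1 drops to a single bond, and C6-C4 drops to a single bond. C1-C6 rises to a double bond. C9-C7 drops to a double bond. The new ring holds six atoms: C8, C1, C6, C4, C7 and C9. In the product, C8 and C4 are the two atoms common to three bridges of two carbons each: C1-C6, C9-C7 and the two methylene carbons of the old ring. Both are drawn with a defined configuration.

The geometries, the harmonic frequencies and the energies all come from one level, B3LYP-D3(BJ)/def2-SVP in the gas phase; both reaction energies are taken between the separate, relaxed molecules of the two sides, the reactant side's energy being taken off the product side's; the class is one in which two molecules become one; free energies are for ideal gases at 298.15 K, each species at 1 atm.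

The electronic reaction energy of this step, -47.9 kcal/mol, becomes -32.2 kcal/mol in free energy: the correction amounts to +15.7 kcal/mol.

By itself the entropy term is +13.4 kcal/mol: of two molecules' translation and rotation only one molecule's is left in the product; the rest of the correction, +2.3 kcal/mol, is zero-point energy and thermal enthalpy.

Whatever the class, over 22,021 computed steps in which two molecules become one, the largest with 28 non-hydrogen atoms, +18.1 kcal/mol is the median correction, and from +16.1 kcal/mol to +19.7 kcal/mol lie four in five; for a step whose class is not counted, that gives: electronic reaction energy plus 18.1 kcal/mol, margin 2.0 kcal/mol. The margin is too narrow for some kinds of joining, though, whose correction is only about 15 kcal/mol.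

+16.6 kcal/mol is the median correction of 121 counted steps of this one class; four in five of them lie from +15.6 kcal/mol to +19.0 kcal/mol; this step's own correction lies inside that range.

The reaction energy in free energy of a further step of this class is estimated by its electronic reaction energy plus 16.6 kcal/mol, the margin being 2.4 kcal/mol, that range's farthest reach from its median; the margins told here describe the correction's spread, not the reaction energy's accuracy.

Here the rule by the count of molecules yields -29.8 kcal/mol and the calculation -32.2 kcal/mol: a gap of 2.4 kcal/mol, outside that rule's margin of 2.0 kcal/mol.

Worked with the class's median, -47.9 kcal/mol plus 16.6 kcal/mol comes to -31.3 kcal/mol, 0.9 kcal/mol from the computed -32.2 kcal/mol, inside the class's margin of 2.4 kcal/mol; here the class's rule comes nearer.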